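Start with what sits at the reacting atoms in `O=c1o[cH:5][c:1](C(F)(F)F)[cH:7][cH:8]1.CCOC(=O)[C:2]#[CH:6]>>CCOC(=O)[C:2]1=[CH:6][C@H:8]2C(=O)O[C@@H:5]1[C:1](C(F)(F)F)=[CH:7]2`. As drawn, from left to right, this step is a Diels-Alder reaction of a 2-pyrone with an alkyne.

On the left stand two molecules. One is a six-membered pyrone ring, a lactone whose ring oxygen is bonded to C5 and whose carbonyl carbon is bonded to C8. C5 and C8 each carry one hydrogen, and they are the two ends of the four-carbon run C5, C1, C7, C8. The trifluoromethyl group sits on C1, the neighbour of C5, and C7 carries a hydrogen. The other molecule is ethyl propiolate, a terminal alkyne: C2 carries the ethyl ester group and C6 carries the hydrogen.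

The product is one molecule, a bicyclic lactone with C5 and C8 as its bridgeheads, both drawn with defined stereochemistry. C8-C6 forms, joining the hydrogen-bearing alkyne carbon to the carbon beside the lactone carbonyl. C5-C2 forms, joining the ester-bearing alkyne carbon to the carbon beside the ring oxygen. No bond breaks in the drawing. C1-C5 drops to a single bond, C8-C7 drops to a single bond, and C7-C1 rises to a double bond. C6-C2, a triple bond on the left, is a double bond on the right. In the product, C5 is bonded to the ring oxygen, C1, C2 and its hydrogen, and it links the ester-bearing carbon to the trifluoromethyl-bearing carbon. A six-membered all-carbon ring of C5, C2, C6, C8, C7 and C1 runs through the product.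

Reaction energies are differences between the separate, relaxed molecules of the two sides; both levels are run on one set of geometries, from B3LYP-D3(BJ)/def2-SVP; all energies are electronic energies in the gas phase. This step's reaction energy reads -37.4 kcal/mol at B3LYP/def2-SVP and -45.7 kcal/mol at B3LYP-D3(BJ)/def2-SVP; the shift is -8.3 kcal/mol. In this class, with 389 steps counted, the shift has its median at -9.0 kcal/mol; -10.6 kcal/mol to -7.8 kcal/mol holds eight of ten; this step is among those counted and lies inside that span. Given a further step of the class, the class's rule gives that step's reaction energy at B3LYP-D3(BJ)/def2-SVP as the one at B3LYP/def2-SVP less 9.0 kcal/mol, with a margin of 1.6 kcal/mol (how far that span reaches from its median); the margin tells how well the one level can stand in for the other in this class, not how accurate either is. Applied to this step, the rule turns -37.4 kcal/mol into -46.4 kcal/mol (less 9.0 kcal/mol); at B3LYP-D3(BJ)/def2-SVP the calculation gives -45.7 kcal/mol; the two values lie 0.7 kcal/mol apart, inside the margin.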